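`Fc1ccc([C:8]#[N+:2][CH2-:4])cc1.COC[C:1]#[N:5]>>COC[C:1]1=[N:5][CH2:4][N:2]=[C:8]1c1ccc(F)cc1`

`[CH:8]#[N+:2][CH2-:4].COC[C:1]#[N:5]>>COC[C:1]1=[N:5][CH2:4][N:2]=[CH:8]1`

Taken from left to right as drawn, the one reaction is a 1,3-dipolar cycloaddition of a nitrile ylide to a cyano group and so is the other.

The one change between the two structures stands at C8: it bears a 4-fluorophenyl group in the 4-fluorophenyl member and a hydrogen atom in the hydrogen member. On the left-hand side of each reaction stand two separate molecules. One is the nitrile ylide, a chain of three heavy atoms: C8 is triple-bonded to N2, which carries a formal positive charge, and N2 is bonded to the methylene carbon C4, which carries a formal negative charge. The other has a methoxymethyl group attached to the cyano carbon C1, with C1 triple-bonded to N5. On the right-hand side stands one neutral molecule. Two new bonds appear in it, C8-C1 and C4-N5, and no pair of atoms bonded on the left is left unbonded. The triple bond of the cyano group, C1-N5, is a double bond on the right, and the triple bond from C8 to N2 is a double bond there as well. The product of each member holds a five-membered ring. Its atoms, in order, are C1, N5, C4, N2 and C8, with C4 as a methylene group between the two nitrogen atoms. The changed group stands directly on C8 on both sides: on the left at the carbon end of the ylide, on the right on a ring carbon joined to C1 through the new bond.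

Two reaction energies within 1.0 kcal/mol of each other are too close to call; otherwise the more negative one is named as the lower; the reaction energies compared come from the single level B3LYP-D3(BJ)/def2-SVP, for the gas phase; one definition serves both members: right-hand side less left-hand side, taken between the separate, relaxed molecules of the two sides; the same structures, optimised at B3LYP-D3(BJ)/def2-SVP, are used for both kinds of energy, and the harmonic frequencies come from that level; the zero-point-corrected energy of a molecule is its electronic energy together with what its harmonic vibrations hold at absolute zero.

The 4-fluorophenyl member has a reaction energy of -64.4 kcal/mol in electronic energy, the hydrogen member one of -62.7 kcal/mol; the difference comes to 1.7 kcal/mol, and the lower value belongs to the 4-fluorophenyl member.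

In the zero-point-corrected energy, -58.9 kcal/mol is computed as the reaction energy of the 4-fluorophenyl member, -56.8 kcal/mol as that of the hydrogen member, so that the 4-fluorophenyl member lies 2.1 kcal/mol lower.

The difference, the hydrogen member's reaction energy less the 4-fluorophenyl member's, is what a formal exchange would cost or give: the hydrogen member's reaction forwards together with the 4-fluorophenyl member's backwards.

The shifts from electronic energy to the zero-point-corrected energy are +5.5 kcal/mol (the 4-fluorophenyl member) and +5.9 kcal/mol (the hydrogen member); that takes the difference from +1.7 kcal/mol to +2.1 kcal/mol: a change of 0.4 kcal/mol.

In this class, where 38 pairs of 30 reactions are counted, this change of the kind of energy shifts a reaction energy by 5.5 kcal/mol and the difference within a pair by 0.2 kcal/mol, median sizes; in eight pairs out of ten the difference changes by at most 0.5 kcal/mol; a lower member can be named in electronic energy in 27 pairs: in the zero-point-corrected energy the same member is lower in 26, the other in none, and the call is too close in 1; this pair is part of that count.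

Given a further pair from this class, estimate the difference in the zero-point-corrected energy by the one in electronic energy; eight times out of ten the two lie within 0.5 kcal/mol; in 26 of the 27 ranked pairs the lower member stays the same; one reaction energy alone shifts by 5.5 kcal/mol in the median, at least double the 0.2 kcal/mol of a difference; what is measured is the change of the kind of energy, not the error of the harmonic treatment.

For this pair the rule is off by 0.4 kcal/mol, a miss within the 0.5 kcal/mol that covers eight pairs in ten; in electronic energy as in the zero-point-corrected energy, the lower reaction energy belongs to the 4-fluorophenyl member.

How often such an estimate holds was counted on some computed cases of the class; for further cases it may hold less often.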